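In the step `C[C@@H](C(=O)C(F)(F)F)[c:7]1[n:8][s:5][c:6](=O)[o:9]1>>C[C@@H](C(=O)C(F)(F)F)[C:7]#[N+:8][S-:5].O=[C:6]=[O:9]`, two bonds have to break, C7-O9 and S5-C6, and none is drawn as forming. As drawn, from left to right, this step is a loss of carbon dioxide from a 1,3,4-oxathiazol-2-one to a nitrile sulfide. The ring of the reactant has five atoms, in the sequence sulfur, carbon, oxygen, carbon, nitrogen. C7 carries the side chain, a carbon bearing a methyl group and a carbonyl group with a trifluoromethyl group on it, and this side chain stands on both sides of the arrow with its connections intact. On the right, C7-N8 is drawn as a triple bond, N8 has a positive formal charge, and S5 is a terminal atom with a negative formal charge. C6-O9 is drawn as a double bond of the small molecule on the product side.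

How high does the saddle point between these two ends lie? And what does that figure depend on, once one asks what kind of energy is meant? One saddle point can be quoted as several numbers, all correct, and each has to name its own kind of energy. Barriers are counted from the reactant at its lowest located minimum; unless something else is named they are given in electronic energy, in the gas phase, at ωB97M-V/def2-TZVP//B3LYP-D3(BJ)/def2-SVP. The calculation places the saddle point at a barrier of 42.0 kcal/mol in electronic energy above the reactant at its lowest located minimum at ωB97M-V/def2-TZVP//B3LYP-D3(BJ)/def2-SVP in the gas phase.

What happens as terms join the bare electronic energy? With the zero-point term included, the same saddle point carries a barrier of 39.8 kcal/mol in electronic energy with zero-point energy above the reactant at its lowest located minimum at ωB97M-V/def2-TZVP//B3LYP-D3(BJ)/def2-SVP in the gas phase. The next kind of energy brings a barrier of 40.3 kcal/mol in enthalpy above the reactant at its lowest located minimum at ωB97M-V/def2-TZVP//B3LYP-D3(BJ)/def2-SVP in the gas phase. The free energy comes out as a barrier of 38.8 kcal/mol in free energy (harmonic, 1 atm) above the reactant at its lowest located minimum at ωB97M-V/def2-TZVP//B3LYP-D3(BJ)/def2-SVP in the gas phase. Another treatment of the low modes yields a barrier of 39.1 kcal/mol in free energy (low modes after Grimme, 1 atm) above the reactant at its lowest located minimum at ωB97M-V/def2-TZVP//B3LYP-D3(BJ)/def2-SVP in the gas phase.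

One choice remains. The standard state of a free energy names the pressure or concentration to which every species is referred, a fixed pressure for a gas and a fixed concentration for a dissolved species. Passing to the other standard state, the harmonic treatment gives a barrier of 38.8 kcal/mol in free energy (harmonic, 1 M) above the reactant at its lowest located minimum at ωB97M-V/def2-TZVP//B3LYP-D3(BJ)/def2-SVP in the gas phase. The treatment of the low modes gives a barrier of 39.1 kcal/mol in free energy (low modes after Grimme, 1 M) above the reactant at its lowest located minimum at ωB97M-V/def2-TZVP//B3LYP-D3(BJ)/def2-SVP in the gas phase.

Where does the step lead, counted between its two ends? The path has a reaction energy of 19.6 kcal/mol in electronic energy between the minima at the two ends of the path at ωB97M-V/def2-TZVP//B3LYP-D3(BJ)/def2-SVP in the gas phase. The calculation also gives a reaction energy of 10.6 kcal/mol in electronic energy between the minima at the two ends of the path at B3LYP-D3(BJ)/def2-SVP in the gas phase.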